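A: The forecaster reasoned that `C=[CH:8][C:3](=O)[N:6](O)[CH:2]=O` would come apart in one four-centre move into `C=[CH:8][CH:2]=O` and `O=[C:3]=[N:6]O`. As drawn, C2-C8 forms, while C3-C8 breaks and N6-C2 breaks.

B: What did it think of the partners in the new bond?

A: The forecaster judged that C8 would be a poor nucleophile. It thought the formyl carbon C2 should be a weak electrophile while bound to an amide-like nitrogen.

B: And the geometry?

A: The forecaster argued that the formyl and acryloyl units would have to twist out of conjugation on the way. It reasoned that a tight four-centre arrangement would be costly, and it expected no lone pair to ease the shift. On that reasoning it expected a barrier above the usual pericyclic values.

B: Where on the path would the saddle point lie?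

A: The forecaster thought all three bonds should be partly made or partly broken at once, so it guessed a central transition state. For the lengths, it expected the carbon-carbon bond that breaks to be stretched a good deal. It reasoned that the carbon-nitrogen bond would be somewhat less long there, since it starts from a lesser length.

B: Then to the optimised structures. What are the reacting atoms doing at the saddle point?

A: They form a ring of four atoms: C2, N6, C3 and C8. Take the acyl side to begin with. The reactant minimum has a C3-C8 distance of 1.48 Å at the reactant end of the path, and the saddle point has a C3-C8 distance of 1.92 Å at the transition state. On this stretch, the forecast of 2.05 Å for C3-C8 came out 0.13 Å too long, which counts as a hit.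

B: And the bond from nitrogen to the formyl carbon?

A: It starts from an N6-C2 distance of 1.40 Å at the reactant end of the path and stands at an N6-C2 distance of 1.54 Å at the transition state. The forecast of 1.92 Å for N6-C2 came out 0.38 Å too long.

B: What about the new carbon-carbon contact?

A: The computed geometry shows a C2-C8 distance of 1.66 Å, to be set beside a C2-C8 distance of 1.48 Å at the product end of the path.

B: Lengths are one measure. How far have the bonds come electronically?

A: A word on definitions: the charges are IAO charges and the bond orders are of Wiberg's kind, in the IAO basis, at B3LYP-D3(BJ)/def2-SVP. By that measure, C2-C8 has covered 69% of the way to its product bond order at the transition state, and C3-C8 has covered 60% of the way to its product bond order. For the third bond, N6-C2 has covered 30% of the way to its product bond order.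

B: Does the sequence along the path say anything?

A: Along the path C2-C8 changes before N6-C2, and the path has a single stage.

B: And the overall position?

A: On average the three forming and breaking bonds stand at 53% of their change in bond order at the transition state. As for the location of the saddle, the blind forecast that the transition state would be central holds: the saddle point is central.

B: That leaves the energy. On what footing?

A: Here energies are given in electronic energy at ωB97M-V/def2-TZVP//B3LYP-D3(BJ)/def2-SVP in the gas phase, unless something else is named, and a barrier is counted from the minimum at the reactant end of the path. The two ends of the path are separated by a reaction energy in electronic energy between the minima at the two ends of the path at ωB97M-V/def2-TZVP//B3LYP-D3(BJ)/def2-SVP in the gas phase that comes to 25.5 kcal/mol.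

B: How high is the climb?

A: The calculation finds a barrier in electronic energy above the minimum at the reactant end of the path at ωB97M-V/def2-TZVP//B3LYP-D3(BJ)/def2-SVP in the gas phase that comes to 74.6 kcal/mol. Against that value, the blind forecast of 60.0 kcal/mol for the barrier in electronic energy above the minimum at the reactant end of the path at ωB97M-V/def2-TZVP//B3LYP-D3(BJ)/def2-SVP in the gas phase came out 14.6 kcal/mol too low.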